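The bonds to break in `COC(=O)[C:7]1=[CH:4][C@@H:1]2C[C@H](c3nccs3)[C@H:8]1[O:3][C:2]2=O>>COC(=O)[C:7]1=[CH:8][C@@H](c2nccs2)C[CH:1]=[CH:4]1.O=[C:2]=[O:3]` are C1-C2 and C8-O3, and no bond forms between atoms that were apart. The starting material is a single molecule built on a ring of six carbons with one double bond. That double bond joins C4 and C7. C7 carries a methyl ester group and is bonded to C8; C4 carries a hydrogen and is bonded to C1. C1 and C8 each carry one hydrogen as well. C1 is bonded to the carbonyl carbon C2, C2 to the oxygen O3, and O3 to C8, which gives a second path between C1 and C8 outside the carbon ring. On the remaining side of the carbon ring, a methylene carbon stands next to C1, and the carbon next to C8 carries a hydrogen and a thiazole ring, attached through the ring carbon between nitrogen and sulfur. The reaction gives two molecules. C2 leaves with O3 and its carbonyl oxygen as carbon dioxide, and O3-C2 rises to a double bond. In the carbon ring, C1-C4 and C7-C8 rise to double bonds and C4-C7 drops to a single bond. C1 now bears a hydrogen and no carbonyl carbon, C8 a hydrogen and no oxygen.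

As drawn, this reaction is a retro-Diels-Alder loss of carbon dioxide from the bicyclic adduct of a 2-pyrone and an alkene; a card (the numbers of one class's reactions, counted together) of that class is counted over 57 such reactions that we have computed ourselves; without exception they start from the adduct of 2-pyrone, methyl 2-pyrone-3-carboxylate or methyl 2-pyrone-5-carboxylate, and a monosubstituted alkene. All energies here are electronic, at ωB97M-V/def2-TZVP//B3LYP-D3(BJ)/def2-SVP in the gas phase, and a barrier is measured from the minimum at the reactant end of the path. Half of the card's barriers lie under 38.5 kcal/mol, half over it; the middle eight tenths reach from 35.9 kcal/mol to 39.8 kcal/mol. Estimating each member by the median of all the others gives a mean absolute error of 1.1 kcal/mol, and 81% of the members come out within two kcal/mol. Made without this reaction, the estimate is 38.4 kcal/mol. This reaction's own calculation finds a barrier of 39.8 kcal/mol. Of the card's barriers eight in ten fill a range, and this one lies at its upper edge, within 0.1 kcal/mol of that end. At 1.4 kcal/mol too low, the estimate's miss is larger than the card's mean error of 1.1 kcal/mol. At the saddle point, for C1-C2 the card's middle eight tenths run from 1.79 Å to 1.84 Å, the card's estimate is 1.83 Å, the calculated length 1.83 Å; for C8-O3 the card's middle eight tenths run from 2.12 Å to 2.19 Å, the card's estimate is 2.14 Å, the calculated length 2.14 Å.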